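`CO[C@:2]12[CH:6]=[CH:5][C@H:8]([O:11][C:7]1=O)[CH:3]=[C:4]2c1cccs1>>CO[c:2]1[cH:6][cH:5][cH:8][cH:3][c:4]1-c1cccs1.O=[C:7]=[O:11]`

`O=[C:7]1[O:11][C@H:8]2[CH:5]=[CH:6][C@:2]1(Cl)[C:4](c1cccs1)=[CH:3]2>>O=[C:7]=[O:11].Cl[c:2]1[cH:6][cH:5][cH:8][cH:3][c:4]1-c1cccs1`

As drawn, from left to right, either reaction is a retro-Diels-Alder loss of carbon dioxide from the bicyclic adduct of a 2-pyrone and an alkyne.

One group separates the two structures: the group on C2, which is a methoxy group in the methoxy member and a chlorine atom in the chloro member. Apart from that group, the two drawings match atom for atom. Each starting molecule is built on a six-membered carbon ring with two ring double bonds. Going round that ring, the atoms run C2, C6, C5, C8, C3, C4, and the double bonds are C6-C5 and C4-C3. C4 carries a thiophene ring. An ester bridge spans the ring from C2 to C8: C2 is bonded to the carbonyl carbon C7, C7 to the oxygen O11, and O11 to C8.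

In both reactions two bonds break, C2-C7 and C8-O11, and no bond forms between atoms that were unconnected in the reactant. The bridge leaves as carbon dioxide, and O11-C7 rises to a double bond. The six ring carbons stay in place and end up as a benzene ring. The changed group sits directly on C2, an atom at one end of a breaking bond, and it remains there in the product. The products are carbon dioxide and that benzene ring, which bears the thiophene ring on C4 and the changed group on the neighbouring C2.

For either member a barrier is the height above the reactant at its lowest located minimum; the barriers are given in electronic energy, in the gas phase; no lower barrier is named where the two lie within 1.0 kcal/mol; no structure is optimised anew for either level: the geometries are those of B3LYP-D3(BJ)/def2-SVP.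

At B3LYP/def2-SVP the barrier is 11.5 kcal/mol for the methoxy member and 13.8 kcal/mol for the chloro member; between the two lies a gap of 2.3 kcal/mol, the methoxy member being the lower.

The barriers at B3LYP-D3(BJ)/def2-SVP are 11.9 kcal/mol for the methoxy member and 13.2 kcal/mol for the chloro member; the gap is 1.3 kcal/mol, and the lower barrier is the methoxy member's.

The methoxy member's barrier moves by +0.4 kcal/mol from B3LYP/def2-SVP to B3LYP-D3(BJ)/def2-SVP, the chloro member's by -0.6 kcal/mol; with its sign, as the chloro member's barrier less the methoxy member's, the gap reads +2.3 kcal/mol and then +1.3 kcal/mol: a move of 1.0 kcal/mol.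

Over 329 counted pairs, made of 247 reactions of this class, a single barrier moves by a median of 0.3 kcal/mol, the gap of a pair by a median of 0.1 kcal/mol, signs left aside; eight of ten gaps stay within 0.3 kcal/mol; of the 126 pairs with a called gap at B3LYP/def2-SVP the order is the same at B3LYP-D3(BJ)/def2-SVP for 116, the other way round for none and too close to call for 10; the class's count takes in this pair too.

For a further pair of this class, the gap at B3LYP-D3(BJ)/def2-SVP is estimated as the gap at B3LYP/def2-SVP, plus or minus 0.3 kcal/mol in eight cases of ten; a barrier by itself moves by 0.3 kcal/mol in the median, at least twice as far as a gap (0.1 kcal/mol); these numbers leave aside how near either level comes to the truth.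

With 1.0 kcal/mol, the move of this pair's gap lies beyond the allowance of 0.3 kcal/mol; the methoxy member has the lower barrier at B3LYP/def2-SVP and at B3LYP-D3(BJ)/def2-SVP alike: the order holds.

How often such an estimate holds was counted on some computed cases of the class; for further cases it may hold less often.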